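In `[N-:6]=[N+:3]=[CH:4][C:2](=O)[CH2:9]c1ccncc1`, C9-C4 forms, C9-C2 breaks and C4-N3 breaks, while C2-C4 rises to a double bond and N3-N6 rises to a triple bond. The methylene carbon C9, which carries the pyridine ring, moves from the carbonyl carbon C2 to the diazo carbon C4, and the pair N3 and N6 leaves as `N#N`, with `O=C=CCc1ccncc1` as the second product. How high is the saddle point that this change has to pass? And what does the word barrier stand for here: which kind of energy, and counted from which point? A figure needs a convention: barriers are counted from the reactant at its lowest located minimum; unless something else is named they are given in electronic energy, in the gas phase, at ωB97M-V/def2-TZVP//B3LYP-D3(BJ)/def2-SVP. On this convention the step has a barrier in electronic energy above the reactant at its lowest located minimum at ωB97M-V/def2-TZVP//B3LYP-D3(BJ)/def2-SVP in the gas phase that comes to 34.0 kcal/mol. What happens to this figure as one kind of energy gives way to the next? The ladder starts with the zero-point energy, and the step then has a barrier in electronic energy with zero-point energy above the reactant at its lowest located minimum at ωB97M-V/def2-TZVP//B3LYP-D3(BJ)/def2-SVP in the gas phase that comes to 30.2 kcal/mol. The corresponding shift is plain from the calculation: going from electronic energy to electronic energy with zero-point energy at B3LYP-D3(BJ)/def2-SVP in the gas phase lowers the barrier, counted from the reactant at its lowest located minimum, by 3.8 kcal/mol. Enthalpy is the next rung, where going from electronic energy to enthalpy at B3LYP-D3(BJ)/def2-SVP in the gas phase lowers the barrier, counted from the reactant at its lowest located minimum, by 3.1 kcal/mol. That places the step at a barrier in enthalpy above the reactant at its lowest located minimum at ωB97M-V/def2-TZVP//B3LYP-D3(BJ)/def2-SVP in the gas phase that comes to 30.9 kcal/mol. Free energy in the harmonic treatment comes next, and the calculation arrives at a barrier in free energy (harmonic, 1 atm) above the reactant at its lowest located minimum at ωB97M-V/def2-TZVP//B3LYP-D3(BJ)/def2-SVP in the gas phase that comes to 29.0 kcal/mol. The treatment of low modes after Grimme gives each vibration an entropy between that of a harmonic oscillator and that of a free rotor, the softer the vibration the closer to the rotor, while zero-point energy and enthalpy stay harmonic. With this treatment the step has a barrier in free energy (low modes after Grimme, 1 atm) above the reactant at its lowest located minimum at ωB97M-V/def2-TZVP//B3LYP-D3(BJ)/def2-SVP in the gas phase that comes to 29.3 kcal/mol. The remaining choice on this ladder is the standard state. On the molar scale the harmonic treatment gives a barrier in free energy (harmonic, 1 M) above the reactant at its lowest located minimum at ωB97M-V/def2-TZVP//B3LYP-D3(BJ)/def2-SVP in the gas phase that comes to 29.0 kcal/mol, and the Grimme treatment gives a barrier in free energy (low modes after Grimme, 1 M) above the reactant at its lowest located minimum at ωB97M-V/def2-TZVP//B3LYP-D3(BJ)/def2-SVP in the gas phase that comes to 29.3 kcal/mol. From where is the count taken? This step has a single reactant molecule, and the path traced back from the saddle point ends in a minimum that is a starting point of its own. Counted from there, the step has a barrier in electronic energy above the minimum at the reactant end of the path at ωB97M-V/def2-TZVP//B3LYP-D3(BJ)/def2-SVP in the gas phase that comes to 34.0 kcal/mol.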